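`N#CC[C:2]1=[CH:7][C@H:4](c2ccccc2)[O:9][C:6](=O)[CH2:1]1`

A phenyl group sits on C4 and a cyanomethyl group on C2 in the reaction as drawn: `N#CC[C:2]1=[CH:7][C@H:4](c2ccccc2)[O:9][C:6](=O)[CH2:1]1>>N#CC[C:2](/[CH:7]=[CH:4]\c1ccccc1)=[CH2:1].O=[C:6]=[O:9]`. The step drawn here, read from left to right, is a retro-hetero-Diels-Alder loss of carbon dioxide from a 3,6-dihydro-2-pyranone to a diene. The reactant has a six-membered ring of five carbons and one oxygen, with the atoms in the order C1, C2, C7, C4, O9, C6. C6 is the carbonyl carbon of a cyclic ester: it bears a doubly bonded oxygen outside the ring and has single bonds to O9 and C1. C1 is a methylene between C6 and C2. C2 and C7 share the ring's carbon-carbon double bond, and C7 carries one hydrogen. C4 bears one hydrogen besides the phenyl group and O9, and it is the one stereocentre drawn in the reactant. Two bonds break: C1-C6 and C4-O9. The ring opens at both, and one molecule gives two. C6, O9 and the carbonyl oxygen make up the carbon dioxide, in which O9-C6 rises to a double bond. The other product is the open-chain diene. In it, C1-C2 rises to a double bond, which gives a methylene end at C1. C2-C7 drops to a single bond, and C7-C4 rises to a double bond. This new double bond is drawn with C2 and the phenyl group on the same side, and the stereocentre at C4 is gone. Barriers are heights above the reactant at its lowest located minimum; nothing was optimised in a solvent model: the gas-phase geometries are kept, and the energy in such a model is computed on them as they are; the barriers told here are electronic energies, all at B3LYP-D3(BJ)/def2-SVP. For this step the calculation gives a barrier of 37.6 kcal/mol in the gas phase and of 36.3 kcal/mol in a conductor-like polarizable continuum model of toluene: a change of -1.3 kcal/mol. With 493 steps of this class counted, the same change of medium shifts the barrier by -1.2 kcal/mol in the median, and by -2.2 kcal/mol to -0.4 kcal/mol in eight of ten; this step, itself counted, lies within that span. Should a further step of the class come up, its barrier in the gas phase less 1.2 kcal/mol stands for the one in the conductor-like model of toluene, in most cases within 1.0 kcal/mol, the farthest that the span runs from its median; the margin is on the shift alone, not on how true the continuum model is; with 1.0 kcal/mol of margin on 1.2 kcal/mol, eight cases of ten share the sign of the shift, while its size runs from -2.2 kcal/mol to -0.4 kcal/mol. With this step's own numbers the rule reads 37.6 kcal/mol less 1.2 kcal/mol, or 36.4 kcal/mol; in the conductor-like model of toluene the calculation finds 36.3 kcal/mol, and that leaves 0.1 kcal/mol, inside the margin; the barrier in the gas phase, left as it is, lies 1.3 kcal/mol from the value computed in the conductor-like model of toluene.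

How often such an estimate holds was counted on some computed cases of the class; for further cases it may hold less often.

On the same geometries the more reliable ωB97M-V/def2-TZVP gives this step a gas-phase barrier of 45.4 kcal/mol.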